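Notes to self: the ring closure between a nitrile-derived sulfide and an alkyne, worked through from the drawings.

Partner one is `C[C:6]#[N+:5][S-:3]`. A methyl group sits on C6, C6 is triply bonded to N5, and N5 carries S3. The formal plus stands on N5 and the formal minus on S3, so this is a three-atom chain with carbon at one end, sulfur at the other and nitrogen in the middle. Partner two is `CO[C:8]#[CH:2]`. A methoxy group sits on C8, a hydrogen sits on C2, and a triple bond joins the two carbons. The product `CO[c:8]1[cH:2][c:6](C)[n:5][s:3]1` is a five-membered ring. Going round it from sulfur: S3, N5, C6, C2, C8, and back to S3. It has no formal charges as drawn.

Reading the two ends against each other, two new bonds form: C6-C2 and S3-C8. So the methyl-bearing carbon ends up on the hydrogen-bearing carbon, and sulfur ends up on the methoxy-bearing carbon. The drawn triple bonds C6-N5 and C2-C8 both end up as ring bonds. The methyl group stays on C6, the oxygen stays on C8 and the hydrogen stays on C2.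

Open questions, to take along the path. Where does the transition state lie? How high is it? Do C6-C2 and S3-C8 change together, or one after the other?

Conventions, so I don't have to dig for them later. The level is B3LYP-D3(BJ)/def2-SVP in the gas phase and the energies are given in electronic energy, unless something else is named; a barrier is counted from the complex of the two partners. Bond orders are Wiberg bond orders in the IAO basis.

Now the walk from the reactant end. The two contacts to watch are the carbon-carbon one and the sulfur-carbon one, each with its distance and its bond order. 2% into the stretch of the path in which the bonds change, the electronic energy at B3LYP-D3(BJ)/def2-SVP in the gas phase stands at 12.7 kcal/mol above the complex of the two partners; C6-C2 is 2.63 Å long (bond order 0.05), S3-C8 is 2.90 Å long (0.08).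

Next, the top of the climb, and where it sits. The transition state lies at 21% of the stretch of the path in which the bonds change, and judged by how far the bond changes have come, the transition state is early. The climb to that saddle point comes out as a barrier of 15.8 kcal/mol in electronic energy above the complex of the two partners at B3LYP-D3(BJ)/def2-SVP in the gas phase. The same saddle point has a barrier of 17.8 kcal/mol in electronic energy above the complex of the two partners at ωB97M-V/def2-TZVP//B3LYP-D3(BJ)/def2-SVP in the gas phase.

Which of the two new bonds has come further at that saddle point? S3-C8 and C6-C2 are about equally far along at the transition state. Then the whole stretch, one bond at a time: where does each reach the middle of its change? C6-C2 is half changed at 43% of the stretch of the path in which the bonds change, and S3-C8 is half changed at 48% of that stretch.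

How many stages does the path have between the two ends? The path runs in one stage.

The final place to look is on the product side of the saddle point, at the same two contacts. 49% into the stretch of the path in which the bonds change, the electronic energy at B3LYP-D3(BJ)/def2-SVP in the gas phase stands at 2.5 kcal/mol below the complex of the two partners; C6-C2 is 1.90 Å long (bond order 0.72), S3-C8 is 2.50 Å long (0.58).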